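Let us put the step on the board: `c1ccc2cc(cc(Nc3cc[n:2]c4ccnn43)c2n1)C.C[CH2:6][Br:7]>>c1c[n+:2]([CH2:6]C)c2n(c1Nc1cc(cc3cccnc13)C)ncc2.[Br-:7]`. We begin with the bromoethane. C6 is a methylene carbon, and it carries a methyl group and Br7. In the substrate, a six-membered ring and a five-membered ring share a carbon and a nitrogen. N2 is a ring nitrogen that carries no hydrogen; one neighbour is that shared carbon, the other a ring carbon with a hydrogen. Three bonds round the ring from N2, a carbon carries the amine link to the second ring system, the one with the methyl group. Between the two sides, N2-C6 forms and C6-Br7 breaks. The product has a formal positive charge on N2, and bromide stands beside it.

The change drawn is a substitution of halide by a pyridine-type nitrogen.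

How high is the barrier of this step, and which number do we mean when we say "the barrier"? Let us fix our terms: the scale is gas-phase electronic energy, from the isolated molecules, if nothing else is said. The source of the coordinates and energies is the neural network potential OrbMol v2. For our saddle point the computation returns a barrier that comes to 27.9 kcal/mol in electronic energy above the separate molecules. One starting conformer underlies the barrier.

Now the kind of energy. In the treatment after Grimme, each vibration's entropy lies between that of a harmonic oscillator and that of a free rotor, the softer vibrations lying closer to the rotor, while zero-point energy and enthalpy stay harmonic. What happens to our number when we make that change? Free energy (Grimme's treatment of low modes, at 298 K and 1 atm) in place of electronic energy lifts the barrier counted from the separated molecules by 12.8 kcal/mol. The board now carries a barrier that comes to 40.7 kcal/mol in free energy above the isolated molecules.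

And where do we put the zero? Our two partners offer us two choices. The electronic barrier is 3.6 kcal/mol higher from the complex of the two partners than from the separate molecules. With that second zero, the electronic number on the board is a barrier that comes to 31.5 kcal/mol in electronic energy above the complex of both partners. In free energy, the calculation returns a barrier that comes to 32.9 kcal/mol in free energy above the complex of the two partners. The potential was fitted to ωB97M-V/def2-TZVPD.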